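The forecaster could see the two drawn structures, the list of bonds that change, the level of theory and the medium; no energy, length or bond order from the calculation was at hand. The reactant `CC(N)[C:2]([CH3:6])([OH:4])C[CH:3]=[O:5]` carries a hydroxyl group and a methyl group on C2, and an aldehyde group one methylene unit away. In the product `[CH3:6][CH:3]([OH:5])C[C:2](=[O:4])C(C)N` the methyl carbon C6 stands on C3. C6-C2 breaks and C3-C6 forms. The proton H4 changes oxygen: O4-H4 breaks and O5-H4 forms. C2-O4 rises to a double bond, and C3-O5 drops to a single bond. The reacting atoms C6, C2, O4, H4, O5 and C3 close a ring of six atoms at the transition state.

The forecaster reasoned that a methyl group is a poor migrating group, because its carbon would have to be bonded to C2 and C3 at once. It thought that no substituent on the methyl carbon would stabilise such an arrangement, and that nothing nearby would ease the shift. The barrier was therefore expected to stand well above that of a hydrogen migration of the same type. The forecaster judged the two sides of the equation to be close in stability, so the transition state should lie near the middle of the path. From this the forecaster pictured a stretched C6-C2 contact, and it expected H4 to sit roughly midway between the two oxygen atoms.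

The geometry comes before the energy. The methyl carbon starts with C6-C2 at 1.54 Å at the reactant end of the path, and the optimised saddle point has C6-C2 at 2.27 Å at the transition state. For this carbon-carbon distance, the forecast of 2.12 Å for C6-C2 came out 0.15 Å too short, which counts as a hit. The new contact of the methyl carbon appears as C3-C6 at 2.16 Å. The proton begins with O4-H4 at 0.97 Å at the reactant end of the path; at the saddle point the calculation finds O4-H4 at 1.11 Å at the transition state and O5-H4 at 1.36 Å. The forecast of 1.20 Å for O4-H4 came out 0.09 Å too long, which counts as a hit.

How far each bond has come is read from bond orders: bond orders are Wiberg bond orders in the IAO basis and charges are IAO charges, at B3LYP-D3(BJ)/def2-SVP. On the carbon side, C6-C2 stands at 66% of its change in bond order at the transition state, and C3-C6 stands at 42% of its change in bond order. On the proton side, O4-H4 stands at 36% of its change in bond order, and O5-H4 stands at 35% of its change in bond order. Over the whole ring, the four forming and breaking bonds have made 44% of their change in bond order on average. Regarding the place of the saddle point on the path, the blind forecast that the transition state would be central holds: this is a central transition state.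

The energy remains, and its convention is this: barriers are counted from the minimum at the reactant end of the path; unless something else is named they are given in electronic energy, in the gas phase, at ωB97M-V/def2-TZVP//B3LYP-D3(BJ)/def2-SVP. The migration of the methyl group costs a barrier of 68.9 kcal/mol in electronic energy above the minimum at the reactant end of the path at ωB97M-V/def2-TZVP//B3LYP-D3(BJ)/def2-SVP in the gas phase. Against that value, the blind forecast of 56.0 kcal/mol for the barrier in electronic energy above the minimum at the reactant end of the path at ωB97M-V/def2-TZVP//B3LYP-D3(BJ)/def2-SVP in the gas phase came out 12.9 kcal/mol too low.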